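Let us stand at the reactant end of the path, where every bond is still as drawn. You have two molecules. One is `[CH2:3]=[N+:2]=[N-:7]`, a chain of three atoms: the methylene carbon C3, the central nitrogen N2 with its formal positive charge, and the terminal nitrogen N7 with its formal negative charge. The other is `CC(=O)N[C:9](C)=[CH2:6]`, an alkene whose carbon C9 carries a methyl group and the nitrogen of an acetamide group, while C6 is a plain methylene end.

What does the product look like? It is `CC(=O)N[C@@:9]1(C)[CH2:3][N:2]=[N:7][CH2:6]1`, a ring of five atoms as drawn. Read the labels round it and you see what must happen. C3-C9 forms. N7-C6 forms. The alkene bond C9-C6 drops to a single bond, and C3-N2 drops to a single bond as well. C9 ends up as a ring carbon that still holds its methyl group and its amide nitrogen. At the transition state the reacting atoms form a ring of five atoms.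

That leaves you with questions that the drawing alone cannot answer. Where on the path does the transition state lie? How long are the two new bonds there? How high is the climb?

Two conventions are needed for what comes next. For the bonds, the charges are IAO charges and the bond orders are of Wiberg's kind, in the IAO basis. For the energies, the level is B3LYP-D3(BJ)/def2-SVP in the gas phase and the energies are given in electronic energy, unless something else is named; a barrier is counted from the complex of the two partners.

Now walk forward. Look at the two gaps, from C3 across to C9 and from N7 across to C6. In the calculation, 3% into the stretch of the path in which the bonds change, the electronic energy at B3LYP-D3(BJ)/def2-SVP in the gas phase stands at 11.6 kcal/mol above the complex of the two partners; C3-C9 is 2.68 Å long (bond order 0.06), N7-C6 is 2.61 Å long (0.05).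

Where is the top? On this path the transition state comes at 41% of the stretch of the path in which the bonds change. What do the two gaps look like at that place? There, 41% into the stretch of the path in which the bonds change, the electronic energy at B3LYP-D3(BJ)/def2-SVP in the gas phase stands at 21.9 kcal/mol above the complex of the two partners; C3-C9 is 2.22 Å long (bond order 0.36), N7-C6 is 2.27 Å long (0.32). And how is that position to be judged? By the computed bond orders, judged by how far the bond changes have come, the transition state is early.

How high is the climb, then? The path's own answer is a 21.9 kcal/mol barrier in electronic energy above the complex of the two partners at B3LYP-D3(BJ)/def2-SVP in the gas phase. On the same geometries, a second treatment of the energy yields a 22.8 kcal/mol barrier in electronic energy above the complex of the two partners at ωB97M-V/def2-TZVP//B3LYP-D3(BJ)/def2-SVP in the gas phase.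

Do the bonds change in separate episodes? The computed path says that along the path the bonds change in one stage. You can ask each new bond for its own midpoint. For the carbon-carbon bond, C3-C9 reaches half of its change at 49% of the stretch of the path in which the bonds change. For the nitrogen-carbon bond, N7-C6 reaches half of its change at 53% of that stretch.

Step past the top now and look once again at the same two distances and their bond orders. Beyond the saddle point, 51% into the stretch of the path in which the bonds change, the electronic energy at B3LYP-D3(BJ)/def2-SVP in the gas phase stands at 20.4 kcal/mol above the complex of the two partners; C3-C9 is 2.10 Å long (bond order 0.51), N7-C6 is 2.17 Å long (0.46).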